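Look at the board with me and start with what is drawn. Here is the methoxy member, `CC[C:4]#[N+:6][O-:9].CO[C:2]#[C:7]C>>CC[c:4]1[n:6][o:9][c:2](OC)[c:7]1C`, and here is the bromo member, `CC[C:4]#[N+:6][O-:9].C[C:7]#[C:2]Br>>CC[c:4]1[n:6][o:9][c:2](Br)[c:7]1C`. The nitrile oxide is the same in both: an ethyl group sits on C4, and N6 carries O9. On the alkyne, a methyl group sits on C7 in both members. So what differs? Only the group on C2, methoxy in one member and bromo in the other. And where does that group sit relative to the reacting atoms? Directly on an atom that gains a bond. Two bonds form, C4-C7 and O9-C2, and the product has a ring of five atoms.

What would you expect from the structures alone? The forecaster reasoned that the methoxy group would push electron density onto the far carbon C7 and would leave C2 as the electron-poor end. The forecaster argued that this polarity should pair C7 with the electrophilic C4 and C2 with the nucleophilic O9. The donor should also raise the occupied frontier orbital of the alkyne. The forecaster thought that bromine would perturb the alkyne more weakly and would leave it close to an unactivated internal alkyne. The forecaster concluded that the methoxy member would have the lower barrier, and it guessed at the size of the gap as well.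

Here the level is ωB97M-V/def2-TZVP//B3LYP-D3(BJ)/def2-SVP in the gas phase, energies are told in electronic energy and a barrier is measured from the separated molecules, save where something else is named. The blind forecast that the methoxy member would have the lower barrier holds: the barrier in electronic energy above the separated molecules at ωB97M-V/def2-TZVP//B3LYP-D3(BJ)/def2-SVP in the gas phase for the bromo member, 18.3 kcal/mol, is higher than that for the methoxy member, 15.8 kcal/mol. The blind forecast of 2.5 kcal/mol for the gap by which the methoxy member would lie below the other, both barriers taken in electronic energy above the separated molecules at ωB97M-V/def2-TZVP//B3LYP-D3(BJ)/def2-SVP in the gas phase, came out exactly right, which counts as a hit. Going from one member to the other, the barrier in electronic energy above the separated molecules at ωB97M-V/def2-TZVP//B3LYP-D3(BJ)/def2-SVP in the gas phase of the methoxy member lies 2.5 kcal/mol below that of the bromo member. Set beside that, the barrier in electronic energy above the separated molecules at B3LYP-D3(BJ)/def2-SVP in the gas phase for the bromo member, 14.3 kcal/mol, is higher than that for the methoxy member, 10.8 kcal/mol.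

Now go to the two transition states. The charges are IAO charges and the bond orders are of Wiberg's kind, in the IAO basis, at B3LYP-D3(BJ)/def2-SVP. Where on the path do they stand? The transition state is early in both members. How far have the forming bonds come? The two members are about the same in the mean share of their change in bond order that the two forming bonds have made and the charge on C4, all at the transition state. How evenly do they change? The synchronicity at the transition state of the methoxy member, 0.76, is smaller than that at the transition state of the bromo member, 0.90. C4-C7 and O9-C2 are about equally far along at the transition state of the bromo member.

Now take the atom that carries the changed group. What charge do you find on C2? The charge on C2 at the transition state of the methoxy member, 0.16 e, is more positive than that at the transition state of the bromo member, -0.17 e. And at the other alkyne carbon, C7? There the charge on C7 at the transition state of the bromo member, -0.08 e, is more positive than that at the transition state of the methoxy member, -0.16 e.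

Where does the step end? The reaction energy in electronic energy between the separate, relaxed molecules of the two sides at ωB97M-V/def2-TZVP//B3LYP-D3(BJ)/def2-SVP in the gas phase for the methoxy member, -92.9 kcal/mol, is lower than that for the bromo member, -85.2 kcal/mol.

Now turn to the atom that closes onto C2. What about O9? The charge on O9 at the transition state of the methoxy member, -0.38 e, is more negative than that at the transition state of the bromo member, -0.31 e. Does the charge on O9 go along with the barrier here? In this pair the lower barrier in electronic energy above the separated molecules at ωB97M-V/def2-TZVP//B3LYP-D3(BJ)/def2-SVP in the gas phase goes with the more negative charge on O9 at the transition state.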